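`C#[C:5][C:4](=C)C[CH:2]=[C:7](N)[NH2:1]>>[H]/[N:1]=[C:7](\N)[CH:2]1C[C:4]1=C.C#[CH:5]` Between the carbon bearing the ethynyl group and the alkene carbon next to the methylene link, between the ethynyl carbon and the amino hydrogen, or in the two bonds that are given up, which bond has come furthest at the transition state? The reactant `C#[C:5][C:4](=C)C[CH:2]=[C:7](N)[NH2:1]` is a chain with a terminal alkyne on a methylidene carbon, a methylene link and a diamino-substituted alkene; the products are the methylidenecyclopropane amidine `[H]/[N:1]=[C:7](\N)[CH:2]1C[C:4]1=C` and ethyne `C#[CH:5]`. C4-C2 and C5-H1 form; C4-C5 and N1-H1 break. In the calculation the product end of the path is one complex in which the product molecules lie side by side.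

The Wiberg bond orders (IAO basis, at B3LYP-D3(BJ)/def2-SVP) of the bonds that change, each at the reactant end of the path, at the transition state and at the product end: C5-H1 0.01, 0.24, 0.89; C4-C2 0.01, 0.86, 0.96; N1-H1 0.90, 0.64, 0.05; C4-C5 1.10, 0.49, 0.00; C7-N1 1.13, 1.45, 1.75; C7-C2 1.67, 1.09, 0.99. C4-C2 closes the three-membered ring, and C5-H1 is the new bond of ethyne to the hydrogen from the amino group; among the bonds that form or break the one furthest along at the transition state is C4-C2, which forms, at 90% of its change in bond order; the one least far along is C5-H1, which forms, at 26%.

Again reactant end, transition state, product end of the path: the named atoms' IAO charges, at B3LYP-D3(BJ)/def2-SVP, in e: H1 0.26, 0.26, 0.20; N1 -0.50, -0.42, -0.54; C7 0.22, 0.33, 0.28; C2 -0.30, -0.18, -0.16; C4 0.01, 0.09, 0.03; C5 -0.01, -0.30, -0.19. C5 is the inner alkyne carbon, attached to C4 in the reactant and to the former H1 in ethyne; of the three places it is at the transition state that C5 is most negative: by 0.29 e against the reactant end of the path, by 0.11 e against the product end. C2 and C7 are the two carbons of the diamino alkene, C7 being the one that holds both nitrogen atoms; the two largest shifts toward positive charge among the named atoms on the way to the transition state are C2's and C7's: 0.12 e and 0.11 e. Signs left aside, there is more charge on the named atoms at the transition state than at the reactant end of the path or at the product end. The Wiberg orders of an atom's own changing bonds, summed at the reactant end of the path, then at the transition state, then at the product end: C5 (C5-H1 and C4-C5): 1.11, 0.73, 0.89, with its lowest value at the transition state; C2 (C4-C2 and C7-C2): 1.68, 1.95, 1.95, with a value at the transition state that is neither its lowest nor its highest by as much as 0.10; C7 (C7-N1 and C7-C2): 2.80, 2.54, 2.74, with its lowest value at the transition state. Of every 100 named atoms, in the steps computed for this set as this one was, that have two or more changing bonds and are more negative at the transition state than at either end of the path, the sum of these bonds' orders is lowest at the transition state, by 0.10 or more against both ends, in 95, neither lowest nor highest by that much in 5, and highest in 0; C5 is one of the 95 with the lowest sum at the transition state. For this step through a ring of six reacting atoms the calculation gives an 88.8 kcal/mol barrier in electronic energy above the minimum at the reactant end of the path at ωB97M-V/def2-TZVP//B3LYP-D3(BJ)/def2-SVP in the gas phase.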